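The reactant `CCC[CH2:7][C:4]Cl` is a chlorocarbene at the end of a straight chain. C4 holds the chlorine atom and has one carbon neighbour, C7; it bears two substituents in all and no hydrogen. C7 is a methylene carbon and bears H7, a second hydrogen and the propyl group that completes the chain. As drawn, C4 has two substituents and C7 has four, and H7 stands on the carbon right beside C4. The reaction moves H7 across this one carbon-carbon bond: `CCC[CH2:7][C:4]Cl>>CCC/[CH:7]=[CH:4]/Cl`. H7-C4 forms, H7-C7 breaks, and C7-C4 rises to a double bond. The chlorine atom stays on C4 and the propyl group stays on C7. Each end of the new double bond then carries one substituent and one hydrogen. Here the fork opens. The chlorine atom and the propyl group can end up on opposite sides of the double bond, in the E-alkene `CCC/C=C/Cl`, or on one side, in the Z-alkene `CCC/C=C\Cl`. The second path is drawn as `CCC[CH2:7][C:4]Cl>>CCC/[CH:7]=[CH:4]\Cl`. Both paths leave from the one reactant, and the list of changing bonds is identical for the two: H7-C4, H7-C7 and C7-C4. The paths go by the names of their products, the E-alkene path and the Z-alkene path. What is open can be put as questions. How high does each path reach above the reactant? Do the two barriers stand apart? Do the two transition states differ in the state of the changing bonds or in the charges on the reacting atoms? And how do the two products stand in energy against the reactant? The transition states come first, described through the bonds in change and the charges on the atoms that carry them. Charges are IAO charges and bond orders are Wiberg bond orders in the IAO basis, at B3LYP-D3(BJ)/def2-SVP. For the position of the saddle point along each path, the transition state is central in both paths. Next comes the height of each saddle point above the carbene. Energies are given in electronic energy at ωB97M-V/def2-TZVP//B3LYP-D3(BJ)/def2-SVP in the gas phase, unless something else is named, and a barrier is counted from the reactant at its lowest located minimum. Following each hydrogen shift from the carbene to its transition state, the barrier in electronic energy above the reactant at its lowest located minimum at ωB97M-V/def2-TZVP//B3LYP-D3(BJ)/def2-SVP in the gas phase on the Z-alkene path, 7.9 kcal/mol, and that on the E-alkene path, 8.4 kcal/mol, are about the same. How far apart do these two heights stand? The barrier in electronic energy above the reactant at its lowest located minimum at ωB97M-V/def2-TZVP//B3LYP-D3(BJ)/def2-SVP in the gas phase of the E-alkene path and that of the Z-alkene path lie 0.5 kcal/mol apart, which counts as about the same. On the choice between the E-alkene path and the Z-alkene path, the Z-alkene path and the E-alkene path lie too close to name a winner. Where, then, do the two transition states part? The shift of H7 is the common event, with H7-C4 the bond that forms and H7-C7 the bond that breaks. The two paths are about the same in the mean share of their change in bond order that the two forming and breaking bonds have made, the charge on H7, the charge on C4 and the synchronicity, all at the transition state. One reacting atom is left to set side by side: C7, the carbon that bears the propyl group. For this atom, the charge on C7 at the Z-alkene transition state, -0.13 e, is more negative than that at the E-alkene transition state, -0.10 e. Beyond the transition states each path runs on to its alkene, where C4 holds H7 and the chlorine atom and C7-C4 is drawn as a double bond. What do the two products show against the reactant? The reaction energy in electronic energy between the separate, relaxed molecules of the two sides at ωB97M-V/def2-TZVP//B3LYP-D3(BJ)/def2-SVP in the gas phase on the Z-alkene path, -59.3 kcal/mol, and that on the E-alkene path, -58.6 kcal/mol, are about the same. The two barriers can be read again at the level used for the geometries. The barrier in electronic energy above the reactant at its lowest located minimum at B3LYP-D3(BJ)/def2-SVP in the gas phase on the E-alkene path, 9.8 kcal/mol, is higher than that on the Z-alkene path, 8.5 kcal/mol.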